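Student: When someone quotes "the barrier" for this step, which number do they mean?

Tutor: Start with the bonds. In `CCC(=O)[C:9]1=[CH:1][C@@H:5](c2ccccc2)[N:8]=[N:4][CH2:7]1>>CCC(=O)[C:9](/[CH:1]=[CH:5]/c1ccccc1)=[CH2:7].[N:8]#[N:4]`, C5-N8 and C7-N4 break, and that releases N4 and N8 as dinitrogen. Along the path C5-C1 rises to a double bond, C9-C7 rises to a double bond, C1-C9 drops to a single bond, and N4-N8 rises to a triple bond. The step drawn here, read from left to right, is a retro-Diels-Alder loss of dinitrogen from a 3,6-dihydropyridazine to a diene.

So one saddle point stands between the ring and the open chain. How high is it? What becomes of that height when the kind of energy changes? And from which point is it counted?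

One convention comes first: unless something else is named, an energy here is an electronic energy at ωB97M-V/def2-TZVP on geometries from B3LYP-D3(BJ)/def2-SVP in the gas phase, and a barrier is counted from the reactant at its lowest located minimum. For the bare saddle point, the calculation finds a barrier in electronic energy above the reactant at its lowest located minimum at ωB97M-V/def2-TZVP//B3LYP-D3(BJ)/def2-SVP in the gas phase that comes to 8.7 kcal/mol.

The structures stay the same from here on, and only the kind of energy changes. Zero-point energy is the vibrational energy that a molecule retains even in its lowest quantum state. With this term included, the step has a barrier in electronic energy with zero-point energy above the reactant at its lowest located minimum at ωB97M-V/def2-TZVP//B3LYP-D3(BJ)/def2-SVP in the gas phase that comes to 6.7 kcal/mol. Enthalpy comes next, with a barrier in enthalpy above the reactant at its lowest located minimum at ωB97M-V/def2-TZVP//B3LYP-D3(BJ)/def2-SVP in the gas phase that comes to 6.8 kcal/mol. For free energy, the step shows a barrier in free energy (harmonic, 1 atm) above the reactant at its lowest located minimum at ωB97M-V/def2-TZVP//B3LYP-D3(BJ)/def2-SVP in the gas phase that comes to 6.8 kcal/mol. A new treatment of the low modes brings a barrier in free energy (low modes after Grimme, 1 atm) above the reactant at its lowest located minimum at ωB97M-V/def2-TZVP//B3LYP-D3(BJ)/def2-SVP in the gas phase that comes to 6.6 kcal/mol. With the standard state changed as well, we arrive at a barrier in free energy (low modes after Grimme, 1 M) above the reactant at its lowest located minimum at ωB97M-V/def2-TZVP//B3LYP-D3(BJ)/def2-SVP in the gas phase that comes to 6.6 kcal/mol. Seen as a shift, going from electronic energy to free energy (low modes after Grimme, 1 M) at B3LYP-D3(BJ)/def2-SVP in the gas phase lowers the barrier, counted from the reactant at its lowest located minimum, by 2.1 kcal/mol.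

Now the starting point. This step has one reacting molecule, so there is no pair of partners to separate, and the path has a minimum of its own at the reactant end. Here the step has a barrier in electronic energy above the minimum at the reactant end of the path at ωB97M-V/def2-TZVP//B3LYP-D3(BJ)/def2-SVP in the gas phase that comes to 8.7 kcal/mol.

Last, where does the step lead? The path shows a reaction energy in electronic energy between the minima at the two ends of the path at B3LYP-D3(BJ)/def2-SVP in the gas phase that comes to -37.0 kcal/mol. It also shows a reaction energy in electronic energy between the minima at the two ends of the path at ωB97M-V/def2-TZVP//B3LYP-D3(BJ)/def2-SVP in the gas phase that comes to -39.5 kcal/mol.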